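Student: How high is the barrier when `[C-:2]#[O+:6]` opens the ring of `[H]/N=C1\C[CH2:1][C:5]1(C)[OH:7]`, and what does the saddle point look like?

Tutor: Let me begin with a forecaster who saw only the structures. The forecaster thought of the step as the carbon of the small reactant going in between two ring carbons while the hydroxyl hydrogen goes to that same carbon, though the first part is mistaken: C2 bonds to C1 but not to C5. The forecaster reasoned that opening the four-membered ring should cost a bearable amount, since C5 was thought to be a well-supported centre. The forecaster judged the open-chain product to be very stable. Against this, the forecaster argued that the small reactant would be a poor partner, because its carbon should have to take up an alkyl carbon and a hydrogen at once in an awkward arrangement. From these two sides it reasoned that the barrier should be large despite the stable product. For the geometry, the forecaster expected C1-C5 to be stretched a good deal, since the ring should have to open for C2 to reach C1. The forecaster pictured H7 as pulled away from O7 but closer to O7 than to C2. Weighing advanced breaking against bond making that would only be under way, the forecaster concluded that the transition state should be central.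

Now read the labelled reaction for yourself: `[C-:2]#[O+:6].[H]/N=C1\C[CH2:1][C:5]1(C)[OH:7]>>[H]/N=C(\C[CH2:1][CH:2]=[O:6])[C:5](C)=[O:7]`. C1-C2 forms and C2-H7 forms, while C1-C5 breaks and O7-H7 breaks. C5-O7 rises to a double bond and C2-O6 drops from a triple to a double bond in the drawn product `[H]/N=C(\CCC=O)C(C)=O`. The reacting atoms form a ring of five atoms at the transition state.

The RGD1 data set gives the saddle point and the energies: electronic energies at B3LYP-D3/TZVP in the gas phase, each side as the set optimised it, each molecule on its own. Ours, on the set's geometries, are the bond orders (Wiberg, IAO basis) and the IAO charges, at B3LYP-D3(BJ)/def2-SVP. The set assigned the saddle point to this reaction with a trained classifier, and it reports no path followed from it at a DFT level.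

Take the ring bond to begin with. The optimised saddle point has a C1-C5 distance of 2.34 Å at the transition state. The forecast of 2.15 Å for C1-C5 is 0.19 Å shorter than the calculated value. Next comes the hydroxyl bond, where the same structure shows an O7-H7 distance of 1.10 Å. On that length, the forecast of 1.30 Å for O7-H7 is 0.20 Å longer than the calculated value. The two new contacts of C2 appear as a C2-H7 distance of 1.49 Å and a C1-C2 distance of 2.21 Å.

How far has each bond changed in this one picture? For the two breaking bonds, C1-C5 stands at 60% of its change in bond order, and O7-H7 stands at 40% of its change in bond order. For the two forming bonds, C2-H7 stands at 40% of its change in bond order, and C1-C2 stands at 39% of its change in bond order. On average the four forming and breaking bonds stand at 45% of their change in bond order. As to the look of the saddle point, the blind forecast that the transition state would be central holds: the transition state is central.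

That leaves the energies. Between the two sides the calculation finds a reaction energy that comes to -26.4 kcal/mol. For the way back there is a reverse barrier above the product that comes to 76.8 kcal/mol. Your own question was about the forward direction, and here the data set has a barrier above the separate reactants that comes to 50.4 kcal/mol. The blind forecast of 48.0 kcal/mol for the barrier lies 2.4 kcal/mol under the calculated value. A second calculation, at the more reliable ωB97M-V/def2-TZVP//B3LYP-D3(BJ)/def2-SVP and with each molecule at its lowest located minimum, gives this step a forward barrier of 63.2 kcal/mol.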